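Student: How close can a forecast made from the structures alone come to this step, item by item?

Tutor: Begin with what the forecaster could see and what it could not. It had the structures, the bonds that change, the level and the medium, and it had no number of the calculation. Here is the step as drawn: `CCC[S@:8](=[O:7])[S:6][CH2:9]c1ccccc1>>CCC[S:8][OH:7].c1ccc([CH:9]=[S:6])cc1`. As drawn, from left to right, this step is a syn elimination of a thiosulfinate over five centres, giving a thiocarbonyl compound and a sulfenic acid.

Read the drawing slowly. On the left, S8 bears the propyl chain and the double-bonded O7, and it is joined to S6. S6 is joined to C9, which bears the phenyl ring and H9. The drawing asks O7 to take H9 from C9. H9-O7 forms, H9-C9 breaks and S6-S8 breaks. On the right, C9-S6 rises to a double bond and S8-O7 drops to a single bond. At the transition state the reacting atoms S8, O7, H9, C9 and S6 form a ring of five atoms.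

Now the forecaster's reasoning. The forecaster reasoned that a sulfur-sulfur bond would yield more readily than a carbon-sulfur bond. It expected the phenyl ring on C9 to help the new carbon-sulfur double bond and to ease the loosening of H9-C9. The forecaster judged that the hydrogen transfer would stay the main work of the step, and it thought that the barrier would not drop very far. The forecaster pictured H9 shared between C9 and O7, and it pictured S6-S8 as partly broken but still far from separated. It concluded that the transition state would be central.

Let us take the geometry from the calculation, starting with the carbon-hydrogen bond. The computed path opens with H9-C9 measuring 1.10 Å at the reactant end of the path and goes on to H9-C9 measuring 1.36 Å at the transition state. The forecast of 1.35 Å for H9-C9 proved 0.01 Å too short, which counts as a hit.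

Next, the sulfur-sulfur bond. The optimised structures give S6-S8 measuring 2.23 Å at the reactant end of the path and then S6-S8 measuring 2.55 Å at the transition state. The forecast of 2.60 Å for S6-S8 proved 0.05 Å too long, which counts as a hit.

The bond that forms shows H9-O7 measuring 1.24 Å and then H9-O7 measuring 0.98 Å at the product end of the path.

How far have the bonds come at that point? Charges are IAO charges and bond orders are Wiberg bond orders in the IAO basis, at B3LYP-D3(BJ)/def2-SVP. The saddle point carries H9-C9 with a bond order of 0.44 at the transition state, H9-O7 with a bond order of 0.44 and S6-S8 with a bond order of 0.45. The two bonds that are drawn changing between single and double show C9-S6 with a bond order of 1.31 and S8-O7 with a bond order of 1.11. On the sulfur that loses its partner, the calculation has 0.94 e on S8 at the reactant end of the path and then 0.69 e on S8 at the transition state. Its oxygen has -0.81 e on O7 at the reactant end of the path and then -0.65 e on O7 at the transition state.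

Put these on one scale. On average the three forming and breaking bonds stand at 52% of their change in bond order, and the step has a synchronicity of 0.95 at the transition state. Along the path H9-C9 and H9-O7 change together, and H9-C9 and H9-O7 are about equally far along at the transition state. Along the path the bonds change in one stage. The blind forecast that the transition state would be central holds: the transition state is central.

That leaves the height of the climb. What follows is electronic energy at B3LYP-D3(BJ)/def2-TZVP on geometries from B3LYP-D3(BJ)/def2-SVP in the gas phase, with each barrier counted from the reactant at its lowest located minimum, wherever nothing else is named. Between the two ends, the calculation arrives at a reaction energy of 20.1 kcal/mol at B3LYP-D3(BJ)/def2-TZVP//B3LYP-D3(BJ)/def2-SVP in the gas phase, in electronic energy, between the separate, relaxed molecules of the two sides. For the saddle point itself, on the geometries optimised at B3LYP-D3(BJ)/def2-SVP, the saddle point's and those of the minima on both sides, the barrier in electronic energy above the reactant at its lowest located minimum in the gas phase comes to 15.7 kcal/mol at B3LYP-D3(BJ)/def2-SVP, 18.7 kcal/mol at B3LYP/6-31G(d), 20.4 kcal/mol at M06-2X/6-311+G(d,p), 15.6 kcal/mol at PBE0-D3(BJ)/def2-SVP and 22.9 kcal/mol at B3LYP-D3(BJ)/def2-TZVP. The blind forecast of 27.0 kcal/mol for the barrier in electronic energy above the reactant at its lowest located minimum at B3LYP-D3(BJ)/def2-TZVP//B3LYP-D3(BJ)/def2-SVP in the gas phase proved 4.1 kcal/mol too high.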